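`C[Si](C)(C)/[C:4](=[C:7](\C)[N-:3][N+:6]#[C:9]C)[CH3:5]`

On C4 of the nitrile imine sit a trimethylsilyl group and the methyl carbon C5, C7 next to it carries another methyl group, and the nitrile carbon C9 carries a methyl group too: `C[Si](C)(C)/[C:4](=[C:7](\C)[N-:3][N+:6]#[C:9]C)[CH3:5]>>C[Si](C)(C)[C:4](/[C:7](C)=[N:3]\[N:6]=[CH:9]\C)=[CH2:5]`.

The step drawn here, read from left to right, is a [1,6] shift of hydrogen from a methyl group, cis to the dipole on the far carbon of the vinyl group, to the nitrile carbon of an N-vinyl nitrile imine, giving an azine. This shift is one of two rival steps of this nitrile imine, and this calculation does not show it to beat the other, ring closure to a 4H-pyrazole.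

A double bond joins C4 to C7 in the reactant, C7 is bonded to N3, and a triple bond joins N6 to C9. N3 bears a formal negative charge and N6 a formal positive charge. C9 has no hydrogen on it, while H5 sits on C5 beside two further hydrogens. The C5-H5 bond breaks and the new bond H5-C9 forms. C5-C4 rises to a double bond, C4-C7 drops to a single bond, and C7-N3 rises to a double bond, while N6 and C9 go from a triple bond to a double bond. Neither nitrogen bears a formal charge in the azine, C5 is now a methylene end on C4, and C9 bears the former H5 beside its methyl group.

Electronic energies in the gas phase, barriers from the reactant at its lowest located minimum; both levels on geometries from B3LYP-D3(BJ)/def2-SVP. The barrier of this step: 22.6 kcal/mol at B3LYP-D3(BJ)/def2-SVP; 23.0 kcal/mol at B3LYP-D3(BJ)/def2-TZVP; the move, +0.4 kcal/mol. In its class the 99 steps computed alike have a median move of +0.5 kcal/mol; eight of ten of those steps lie between +0.3 kcal/mol and +1.0 kcal/mol: this step lies inside that span. Little comes from the class's median move, +0.5 kcal/mol, so look to the allowance; take what B3LYP-D3(BJ)/def2-SVP gives for the barrier of a next step computed alike, add the class's median, and the result estimates the B3LYP-D3(BJ)/def2-TZVP barrier within an allowance of 0.5 kcal/mol: it held in eight of ten or more of these steps. 0.4 kcal/mol is this step's miss with nothing added, 0.1 kcal/mol its miss with the median added (22.6 kcal/mol gives 23.1 kcal/mol, against 23.0 kcal/mol at B3LYP-D3(BJ)/def2-TZVP); the second is within the allowance. None of the 99 steps counted is this step.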